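Start with what the forecaster could see. It had the two drawn reactants, the drawn product, the list of bonds that change, and the method to be used. It had no energy, no distance and no bond order from any calculation. You are in the same position for the next few minutes, so look at the drawing with me: `C[C:2]#[N:3].O/[CH:5]=[CH:1]/O>>C[C:2]1=[N:3][CH:1](O)[CH:5]1O`.

What do the structures say? Partner A is `O/[CH:5]=[CH:1]/O`, which bears C1 and C5, and partner B is `C[C:2]#[N:3]`, which bears C2 and N3. Partner A carries a hydroxyl group on each of its two alkene carbons, and partner B carries a methyl group on its nitrile carbon. C2-C5 forms and N3-C1 forms. The product `C[C:2]1=[N:3][CH:1](O)[CH:5]1O` is therefore a ring of four atoms, with the hydroxyl groups still on C1 and C5.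

How did the forecaster get from there to a barrier? The forecaster reasoned that a ring closure of two two-electron components through four centres is orbitally disfavoured, so the barrier should be high whatever the substituents. It thought the hydroxyl groups would ease the climb somewhat by donation. It expected that this help could not cancel the penalty of the four-centre arrangement.

And the lengths? The forecaster pictured the nitrile carbon as the electrophilic end of its partner. It expected the enol carbon C5 to push electron density into C2 at the start of the event, so the carbon-carbon contact should be the tighter of the two at the saddle point. The nitrogen-carbon contact was expected to be clearly longer there.

Where on the path should the saddle point lie? The forecaster argued that the ring's own cost would offset what is won by turning pi bonds into sigma bonds. It concluded that the step should be neither strongly energy-releasing nor strongly energy-consuming, so the transition state should sit midway.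

Now the calculation, beginning with geometry. At the saddle point the reacting atoms form a ring of four atoms. The optimised structure has a C2-C5 distance of 1.93 Å at the transition state. On this carbon-carbon contact, the forecast of 2.05 Å for C2-C5 is 0.12 Å longer than the calculated value and counts as a hit. What about the other new contact? There you find an N3-C1 distance of 2.12 Å. The forecast of 2.35 Å for N3-C1 is 0.23 Å longer than the calculated value.

How far have the bonds come? You need a convention here: the bond orders are of Wiberg's kind, in the IAO basis and the charges are IAO charges, at B3LYP-D3(BJ)/def2-SVP. By that measure, C2-C5 has covered 43% of the way to its product bond order at the transition state, and N3-C1 has covered 23% of the way to its product bond order. Averaged, the two forming bonds have made 33% of their change in bond order on average. As to the place of the saddle point on the path, the blind forecast that the transition state would be central does not hold: this is an early transition state.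

One question is left: how high is the climb? A word on bookkeeping: what follows is electronic energy at ωB97M-V/def2-TZVP on geometries from B3LYP-D3(BJ)/def2-SVP in the gas phase wherever nothing else is named, with each barrier counted from the complex of the two partners. The end points of the path are linked by a reaction energy of 0.1 kcal/mol in electronic energy between the minima at the two ends of the path at ωB97M-V/def2-TZVP//B3LYP-D3(BJ)/def2-SVP in the gas phase. Between them the computed profile has a 70.9 kcal/mol barrier in electronic energy above the complex of the two partners at ωB97M-V/def2-TZVP//B3LYP-D3(BJ)/def2-SVP in the gas phase. For the height, the blind forecast of 38.0 kcal/mol for the barrier in electronic energy above the complex of the two partners at ωB97M-V/def2-TZVP//B3LYP-D3(BJ)/def2-SVP in the gas phase lies 32.9 kcal/mol under the calculated value.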